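What sits on and next to the reacting atoms can be read straight from the drawing: `C[Si](C)(C)/[C:7]([CH:6]=[CH2:3])=[CH:9]/[C:1](C)=[C:4]=O>>C[Si](C)(C)[C:7]1=[CH:6][CH2:3][C:4](=O)[C:1](C)=[CH:9]1`. As drawn, from left to right, this step is a six-electron ring closure of a dienylketene to a cyclohexa-2,4-dienone. The reactant is an open chain of six carbon atoms, running C3, C6, C7, C9, C1, C4, with an oxygen atom on C4. C3 is the methylene end of a vinyl group; it is joined by a double bond to C6, which bears one hydrogen. C6 is attached to C7, which carries the trimethylsilyl group and stands in a double bond to C9. C9 bears one hydrogen and is attached to C1, which carries a methyl group. C1 is joined by a double bond to C4, and C4 by a double bond to the oxygen atom: these three atoms make up the ketene unit. In the drawn configuration of the C9-C7 double bond, the vinyl group and C1 stand on the same side, and the trimethylsilyl group stands across from C1. The new bond is C4-C3, which forms between the two ends of the chain. The C4-C1 bond drops to a single bond, C1-C9 rises to a double bond, C9-C7 drops to a single bond, C7-C6 rises to a double bond, and C6-C3 drops to a single bond. No hydrogen changes its carbon atom in this step. New in the product is a six-membered carbon ring, in which C4 is a ketone carbon and C3 a methylene group between C4 and C6. Both barriers are electronic energies in the gas phase, counted from the reactant at its lowest located minimum, on geometries from B3LYP-D3(BJ)/def2-SVP. At B3LYP/def2-SVP this step's barrier is 6.8 kcal/mol, at B3LYP-D3(BJ)/def2-SVP 6.3 kcal/mol: a move by -0.5 kcal/mol. That move has a median of -1.9 kcal/mol in its class (83 steps computed alike) and runs from -3.6 kcal/mol to -1.0 kcal/mol in eight of ten: this step lies over the upper end of that span. In eight of ten or more of these steps the class's median, added to the barrier at B3LYP/def2-SVP, gave the barrier at B3LYP-D3(BJ)/def2-SVP to within 1.7 kcal/mol: on a next step of the class computed alike allow for that much. For this step the sum is 4.9 kcal/mol and the barrier at B3LYP-D3(BJ)/def2-SVP 6.3 kcal/mol: 1.4 kcal/mol apart, within the allowance; that allowance is the span's longer side: a step can lie beyond the nearer end of the span and within the allowance; with nothing added the two barriers lie 0.5 kcal/mol apart; this step is itself among the 83 steps counted.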